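Here is the step as drawn: `N#C/[CH:7]=[CH:2]/[CH:9]=[CH2:3].CC[CH:5]=[S:8]>>CC[C@@H:5]1[C@H:7](C#N)[CH:2]=[CH:9][CH2:3][S:8]1`. A cyano group sits on C7, at one end of the four-carbon chain, and the other end, C3, is a plain methylene end. An ethyl group sits on C5, the carbon joined to S8. As drawn, from left to right, this step is a hetero-Diels-Alder reaction of a diene with a thiocarbonyl compound. Partner A is `[CH2:3]=[CH:9]/[CH:2]=[CH:7]/C#N`, which bears C2, C3, C7 and C9, and partner B is `CC[CH:5]=[S:8]`, which bears C5 and S8.

Two bonds have to form, C7-C5 and C3-S8, and the product is a six-membered ring holding one sulfur atom, `CC[C@H:5]1[S:8][CH2:3][CH:9]=[CH:2][C@H:7]1C#N`. C5-S8 drops to a single bond, C7-C2 and C9-C3 drop to single bonds, and C2-C9 rises to a double bond. Two questions come up at once. Do the carbon end and the sulfur end bond at the same pace, or does one new bond run ahead? And which partner gives up electrons on the way?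

In the calculation, the path runs in one stage. The optimised transition state is endo, with 2.30 Å for C7-C5 and 2.48 Å for C3-S8 at the transition state. Those bonds finish with a C7-C5 distance of 1.55 Å at the product end of the path and a C3-S8 distance of 1.83 Å. The bond orders are of Wiberg's kind, in the IAO basis and the charges are IAO charges, at B3LYP-D3(BJ)/def2-SVP. How far has each new bond come? C7-C5 has covered 33% of the way to its product bond order at the transition state, and C3-S8 has covered 35% of the way to its product bond order. Along the path C3-S8 and C7-C5 change together, and the saddle point is early. As for the electrons, partner A has given up 0.05 e of charge at the transition state, and partner B has taken up 0.05 e of charge at the transition state.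

How high is the barrier? Energies are given in electronic energy at ωB97M-V/def2-TZVP//B3LYP-D3(BJ)/def2-SVP in the gas phase and a barrier is counted from the separated molecules, unless something else is named. The step has to clear a barrier of 10.1 kcal/mol in electronic energy above the separated molecules at ωB97M-V/def2-TZVP//B3LYP-D3(BJ)/def2-SVP in the gas phase. What does it cost to bend each partner into shape? The electronic distortion energy of partner B at B3LYP-D3(BJ)/def2-SVP in the gas phase, 5.4 kcal/mol, is smaller than that of partner A, 14.8 kcal/mol. And where does the step end? The calculation gives a reaction energy of -40.5 kcal/mol in electronic energy between the separate, relaxed molecules of the two sides at ωB97M-V/def2-TZVP//B3LYP-D3(BJ)/def2-SVP in the gas phase.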